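Bonds to sort out in `CCOC(=O)/[C:5]([CH:7]=[CH2:9])=[CH:1]/[C:4](C)=[C:8]=O>>CCOC(=O)[C:5]1=[CH:7][CH2:9][C:8](=O)[C:4](C)=[CH:1]1`: the one bond to make is C8-C9, joining the ketene carbon C8 to the methylene end C9 of the vinyl group, and the list of bonds to break is empty, so the chain stays whole and closes on itself.

As drawn, from left to right, this step is a six-electron ring closure of a dienylketene to a cyclohexa-2,4-dienone.

Reactant first. It is an open chain of six carbons, read in the order C9, C7, C5, C1, C4, C8, with an oxygen double-bonded to C8 at the chain's end. The ketene unit is C4, C8 and that oxygen. C7 and C9 make up the vinyl group hanging on C5, and C5 is double-bonded to C1. That gives three carbon-carbon double bonds in the drawing: C7-C9, C1-C5 and C8-C4.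

Product next. It is a six-membered ring of carbons, C5, C7, C9, C8, C4 and C1 in that sequence round the ring. C8 is now a ketone carbon and keeps its oxygen. C9 is the ring's methylene, sitting between C7 and C8, with the same two hydrogens it had as the vinyl end. No hydrogen moves anywhere in this step.

Now the bookkeeping along the chain. C7-C9 drops to a single bond. C1-C5 drops to a single bond. C8-C4 drops to a single bond. C5-C7 rises to a double bond, and C4-C1 rises to a double bond. Count them up: three carbon-carbon double bonds in the reactant, two in the product, and the new sigma bond C8-C9 closing the ring.

What sits on or next to the reacting atoms, as drawn: C8 holds its oxygen and C9 its two hydrogens, and neither bears any other group. C4, the neighbour of C8, carries a methyl group, and it keeps that group in the product, where it stands on a ring double bond right beside the ketone carbon. The ethyl ester group stands on C5, which is bonded to both C1 and C7, so the ester is two bonds away from C9. C1 and C7 each bear one hydrogen on both sides of the arrow.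

At B3LYP-D3(BJ)/def2-SVP in the gas phase: electronic energies, counted from the minimum at the reactant end of the path; a bond's progress is the share made of its change in Wiberg bond order between the path's two ends.

5.2 kcal/mol is the barrier, -32.5 kcal/mol the reaction energy.

At the saddle point C8-C9 measures 2.26 Å (bond order 0.25).

There the forming bond has come 24% of its way; in its class, 176 steps computed alike, the median is 26% and eight of ten lie between 24% and 29%: this step lies at the lower edge of that span, within a point of its end.

Of these steps the half with a reaction energy of -29.4 kcal/mol or under has its saddle points at a median of 25%, the other half at 28%: in this class the bonds have come less far at the saddle points of the more downhill steps; this step is of the more downhill half.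

Three classes, computed alike and ordered by their median reaction energies, each with that median and, behind it, the median of how far the bonds have come at its saddle points: 789 steps of the kind a 1,3-dipolar cycloaddition of a nitrile sulfide to an alkene: -35.1 kcal/mol, 27%; this step's own class, 176 steps: -29.4 kcal/mol, 26%; 36 steps of the kind a [2+2] cycloreversion of a beta-lactam to an alkene and an isocyanate: +13.8 kcal/mol, 66%.

In this step's class the bonds have come within 3 points of the class's median in eight of ten or more of the steps: so much to allow for on a next step of the class; less far the more downhill that next step is. At the more reliable ωB97M-V/def2-TZVP the median reaction energy for the 1,3-dipolar cycloaddition of a nitrile sulfide to an alkene would be about -45 kcal/mol in place of -35.1 kcal/mol.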